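What sits on the reacting atoms of `CC(C)(C)[C:9]#[N+:4][CH2-:3]` and `c1csc([C:5]#[CH:7])c1`? A tert-butyl group stands on C9, N4 lies next to it, and C3 is a methylene end. A thiophene ring stands on C5, and C7 carries a hydrogen. Drawn as one step, the change is `CC(C)(C)[C:9]#[N+:4][CH2-:3].c1csc([C:5]#[CH:7])c1>>CC(C)(C)[C:9]1=[N:4][CH2:3][CH:7]=[C:5]1c1cccs1`. As drawn, from left to right, this step is a 1,3-dipolar cycloaddition of a nitrile ylide to an alkyne. Two bonds form, C9-C5 and C3-C7. C5-C7, a triple bond in the alkyne, is drawn double in the product, and so is C9-N4, a triple bond in the ylide. The product `CC(C)(C)C1=NCC=C1c1cccs1` holds a five-membered ring.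

What would one expect from these structures alone? The forecaster reasoned that the negative end of the ylide carried a high-lying filled orbital. It reasoned that a bent dipole should reach the transition state with ease. It thought the thiophene ring would lower the empty orbital of the alkyne. The forecaster expected these features to ease the climb in electronic energy. The forecaster reasoned that two new carbon-carbon sigma bonds would outweigh turning a triple bond and an ylide into double bonds. It expected conjugation with the thiophene ring to stabilise the product further.

What must be fixed before any barrier can be named? To begin, here the level is ωB97M-V/def2-TZVP//B3LYP-D3(BJ)/def2-SVP in the gas phase, energies are told in electronic energy and a barrier is measured from the separated molecules, save where something else is named. On that footing the calculation finds a 5.9 kcal/mol barrier at ωB97M-V/def2-TZVP//B3LYP-D3(BJ)/def2-SVP in the gas phase, in electronic energy, above the separated molecules. The blind forecast of 7.0 kcal/mol for the barrier in electronic energy above the separated molecules at ωB97M-V/def2-TZVP//B3LYP-D3(BJ)/def2-SVP in the gas phase turned out 1.1 kcal/mol too high, which counts as a hit.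

What changes with the kind of energy? Next on the ladder come a 6.7 kcal/mol barrier at ωB97M-V/def2-TZVP//B3LYP-D3(BJ)/def2-SVP in the gas phase, in electronic energy with zero-point energy, above the separated molecules and a 6.4 kcal/mol barrier at ωB97M-V/def2-TZVP//B3LYP-D3(BJ)/def2-SVP in the gas phase, in enthalpy, above the separated molecules. And free energy? Here the saddle point carries a 20.3 kcal/mol barrier at ωB97M-V/def2-TZVP//B3LYP-D3(BJ)/def2-SVP in the gas phase, in free energy (harmonic, 1 atm), above the separated molecules. How much hangs on the low modes? Their treatment brings a 20.7 kcal/mol barrier at ωB97M-V/def2-TZVP//B3LYP-D3(BJ)/def2-SVP in the gas phase, in free energy (low modes after Grimme, 1 atm), above the separated molecules. The standard state of a free energy says at which pressure or concentration each molecule is counted, and dissolved molecules are counted at a fixed concentration. That choice brings an 18.4 kcal/mol barrier at ωB97M-V/def2-TZVP//B3LYP-D3(BJ)/def2-SVP in the gas phase, in free energy (harmonic, 1 M), above the separated molecules and an 18.9 kcal/mol barrier at ωB97M-V/def2-TZVP//B3LYP-D3(BJ)/def2-SVP in the gas phase, in free energy (low modes after Grimme, 1 M), above the separated molecules.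

From where is the count taken? The partners meet in a complex at the reactant end of the path, and from that minimum the climb comes out as a 9.9 kcal/mol barrier at ωB97M-V/def2-TZVP//B3LYP-D3(BJ)/def2-SVP in the gas phase, in electronic energy, above the complex of the two partners. From the same zero the calculation also has an 11.8 kcal/mol barrier at ωB97M-V/def2-TZVP//B3LYP-D3(BJ)/def2-SVP in the gas phase, in free energy (low modes after Grimme, 1 atm), above the complex of the two partners. How far apart do the two zeros lie? Counted from the complex of the two partners the barrier in electronic energy at B3LYP-D3(BJ)/def2-SVP in the gas phase is 5.8 kcal/mol higher than counted from the separated molecules. The depth of the complex is no sharp number here: in a double-zeta basis close partners borrow each other's basis functions, and that lowers both the complex and the transition state by a few kcal/mol against the separated molecules.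

Where does the step lead? The optimisation gives a reaction energy of -84.1 kcal/mol at B3LYP-D3(BJ)/def2-SVP in the gas phase, in electronic energy, between the minima at the two ends of the path. The path carries a reaction energy of -89.9 kcal/mol at ωB97M-V/def2-TZVP//B3LYP-D3(BJ)/def2-SVP in the gas phase, in electronic energy, between the minima at the two ends of the path. The step has a reaction energy of -93.9 kcal/mol at ωB97M-V/def2-TZVP//B3LYP-D3(BJ)/def2-SVP in the gas phase, in electronic energy, between the separate, relaxed molecules of the two sides. The blind forecast of -72.0 kcal/mol for the reaction energy in electronic energy between the separate, relaxed molecules of the two sides at ωB97M-V/def2-TZVP//B3LYP-D3(BJ)/def2-SVP in the gas phase turned out 21.9 kcal/mol too high.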